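Read off the drawing, the groups around the reacting atoms are those of `N1(c2nc(nc(CO)n2)C)C[C@@H](N([C@@H](C1)C)c1nc([C@H]([OH:6])C)ncc1)C.c1(N2CCCC2)cc[n+:4](cc1)[C:8](C(C)C)=O.C(C([O-:1])=O)(C)C>>N1(c2nc(ncc2)[C@H]([O:6][C:8](C(C)C)=O)C)[C@@H](C)CN(c2nc(CO)nc(n2)C)C[C@H]1C.O=C([OH:1])C(C)C.C1CCCN1c1cc[n:4]cc1`. O6 is the hydroxyl oxygen of the substrate, and H6 sits on it. The carbon bearing O6 also carries a methyl group and a pyrimidine ring. C8 is the carbonyl carbon of the isobutyryl pyrrolidinopyridinium, bonded to an isopropyl group and to the ring nitrogen N4, which bears the formal positive charge. A pyrrolidine ring stands para to N4. O1 is an oxygen of the isobutyrate, which bears the formal negative charge. O6-C8 forms and H6-O1 forms, while C8-N4 breaks and O6-H6 breaks.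

In kind, the step is an acyl transfer from an acyl pyridinium ion to an alcohol, with a carboxylate taking the proton.

The forecaster had the drawings, the bonds that change, the method and the questions, and no number. The forecaster expected the reactants to lie as a tight contact ion pair in the gas phase, held by strong electrostatic attraction. The forecaster reasoned that charge separation would largely remain, and that the barrier should not be extreme. The forecaster judged the acyl pyridinium to be a very strong electrophile, but thought the pyrrolidine donor would make its carbonyl less reactive. The branching next to C8 and the secondary alcohol flanked by a pyrimidine ring should each add cost. The electron-poor ring should also make the alcohol a weaker nucleophile.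

For the saddle point, the forecaster reasoned that a bare alkoxide could not develop without the base. O6-H6 should therefore be well stretched, with the proton roughly shared. The forecaster expected C8-N4 to be long and weak in the reactant. It should lengthen further as tetrahedral character grows, and it should be stretched but not broken.

Now the transition state. The computed structure shows lengths of 1.82 Å for O6-C8 and 1.26 Å for H6-O1 and 1.55 Å for C8-N4 and 1.16 Å for O6-H6 at the transition state. The breaking bonds appear as C8-N4 at 1.46 Å at the path's start and O6-H6 at 0.99 Å at the reactant end. The forming bonds appear as O6-C8 at 1.34 Å at the path's end and H6-O1 at 1.02 Å at the product end.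

On the carbon-nitrogen bond, the blind forecast of 1.75 Å for C8-N4 at the transition state lay 0.20 Å too long. The forecast of 1.20 Å for O6-H6 turned out 0.04 Å too long.

Wiberg bond orders stem from GFN2-xTB. The saddle point shows O6-C8 with a bond order of 0.42 in the transition structure and H6-O1 with a bond order of 0.36. On the breaking side stand C8-N4 with a bond order of 0.79 and O6-H6 with a bond order of 0.46.

How high is the step, and where does it finish? The energies and geometries were computed with the neural network potential OrbMol v2. The potential was fitted to ωB97M-V/def2-TZVPD. A small network taught on related steps at the potential's target DFT level corrected each electronic energy. Barriers count from the path's first minimum, as gas-phase electronic energy; at the reactant end the molecules lie together as a single complex. The calculation assigns the step a 9.4 kcal/mol barrier. The blind guess of 12.0 kcal/mol for the barrier lay 2.6 kcal/mol too high. Beyond the barrier comes a -28.0 kcal/mol reaction energy, between the minima at either end, with the products together as one complex. One conformer and arrangement of the partners was followed, and a lower one is not ruled out. Zero-point energy is not part of the electronic energies, while a hydrogen moves in this step. Not drawn is a hydrogen bond at the end, from the former H6 to N4. At the end of this path the pyridine has left the carbon; a shallow tetrahedral adduct on the way is not ruled out at the reference level.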